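Methyl member: `CC(C)/[CH:4]=[S+:7]/[O-:6].C[C:3]#[CH:1]>>CC(C)[C@H:4]1[S:7][O:6][C:3](C)=[CH:1]1`

2-furyl member: `CC(C)/[CH:4]=[S+:7]/[O-:6].c1coc([C:3]#[CH:1])c1>>CC(C)[C@H:4]1[S:7][O:6][C:3](c2ccco2)=[CH:1]1`

The two reactions drawn here belong to one class: read from left to right, each is a 1,3-dipolar cycloaddition of a sulfine (a thiocarbonyl oxide) to an alkyne.

The single change: C3 carries a methyl group in the methyl member and a 2-furyl group in the 2-furyl member, the furan ring being attached through the carbon beside its ring oxygen. The sulfine is the same molecule in each. Its C4 bears one hydrogen and an isopropyl group and is double-bonded to S7, and S7 carries O6, with a formal plus charge on S7 and a formal minus charge on O6. The partner is a terminal alkyne: C1 is the end carbon with its hydrogen, and C3 is the inner carbon, triple-bonded to C1. Two bonds form, C4-C1 and O6-C3. Nothing is drawn as breaking outright. C4-S7 drops to a single bond. C1-C3 drops to a double bond. So the changed group sits directly on an atom that gains a bond, C3 being the alkyne carbon that takes up O6. Each product is a neutral five-membered ring of one sulfur, one oxygen and three carbons. The methyl or 2-furyl group stays on the alkene carbon bound to oxygen, and the isopropyl group stays on the ring carbon bound to sulfur.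

Each structure is the one optimised in the gas phase, with the solvent model added by a single-point calculation; electronic energy and the level B3LYP-D3(BJ)/def2-SVP apply to every barrier here; the two barriers have the same kind of zero: the separated molecules; two barriers that lie 1.0 kcal/mol or less apart count as too close to call. In the gas phase the calculation gives 10.7 kcal/mol for the methyl member and 9.4 kcal/mol for the 2-furyl member: the 2-furyl member has the lower barrier, by 1.3 kcal/mol. In a conductor-like polarizable continuum model of toluene the barrier is 12.3 kcal/mol for the methyl member and 9.8 kcal/mol for the 2-furyl member; the 2-furyl member's is the lower by 2.5 kcal/mol. Set against the gas phase, the conductor-like model of toluene moves the methyl member's barrier by +1.6 kcal/mol and the 2-furyl member's by +0.4 kcal/mol: the gap (the 2-furyl member's barrier less the methyl member's) goes from -1.3 kcal/mol to -2.5 kcal/mol and so moves by 1.2 kcal/mol. Among 562 counted pairs that 457 reactions of the class form, a single barrier moves by a median of 1.6 kcal/mol, the gap of a pair by a median of 0.2 kcal/mol, signs left aside; eight of ten gaps stay within 0.5 kcal/mol; among the 276 pairs with a called gap in the gas phase the order is the same in the conductor-like model of toluene for 243, the other way round for none and too close to call for 33; this pair is among those counted. Turning to a further pair of the class, what the gap is in the gas phase serves as the estimate in the conductor-like model of toluene, and eight of ten stay within 0.5 kcal/mol of that; a single barrier is another matter: its median move, 1.6 kcal/mol, is at least twice the gap's, 0.2 kcal/mol; what is counted is what the change of medium does to a pair's gap, not the error of the continuum model. For this pair the gap's move is 1.2 kcal/mol: beyond the 0.5 kcal/mol that covers eight cases of ten; the order of the two holds, with the 2-furyl member the lower in the gas phase as in the conductor-like model of toluene.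

How often such an estimate holds was counted on some computed cases of the class; for further cases it may hold less often.

The def2-SVP basis is too small for the bonds of oxidised sulfur. B3LYP-D3(BJ)/def2-SVP puts the gas-phase barriers too low: on the same geometries ωB97M-V/def2-TZVP gives 20.9 kcal/mol for the methyl member and 20.9 kcal/mol for the 2-furyl member. By those values the two barriers are too close to rank.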